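`[CH2:8]=[S+:2][O-:4].C/[CH:7]=[CH:1]\C=O>>C[C@H:7]1[O:4][S:2][CH2:8][C@H:1]1C=O`

`[CH2:8]=[S+:2][O-:4].CCC(=O)/[CH:1]=[CH:7]\C>>CCC(=O)[C@@H:1]1[CH2:8][S:2][O:4][C@@H:7]1C`

One class holds both reactions shown: taken from left to right as drawn, either one is a 1,3-dipolar cycloaddition of a sulfine (a thiocarbonyl oxide) to an alkene.

The left-hand side of the formyl member and of the propanoyl member holds the same sulfine, with C8 doubly bonded to S2 and S2 singly bonded to O4, a formal positive charge on S2 and a formal negative charge on O4. Beside it stands an alkene, with C1 doubly bonded to C7 and a methyl group on C7. The right-hand side of each member is one molecule, a five-membered ring that runs O4, S2, C8, C1, C7 and back to O4. Two new bonds close it: C8-C1 forms between the sulfine carbon and the alkene carbon C1, and O4-C7 forms between the sulfine oxygen and C7. C8-S2 drops to a single bond, C1-C7 drops to a single bond, and the formal charges on S2 and O4 are gone. The group that changes stands on C1: formyl in the formyl member, propanoyl in the propanoyl member. Its carbonyl carbon carries a hydrogen in the formyl member and an ethyl group in the propanoyl member. On either side of each reaction this group sits directly on C1, an atom whose bonds change, and on the right-hand side C1 is a ring carbon.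

Only the kind of energy changes; level and medium stay B3LYP-D3(BJ)/def2-SVP and the gas phase; reaction energies are ranked with their signs, the more negative being the lower, and not ranked at 1.0 kcal/mol or less apart; right-hand side less left-hand side, taken between the separate, relaxed molecules of the two sides: that is either member's reaction energy; reactants and products keep the structures optimised at B3LYP-D3(BJ)/def2-SVP, where their harmonic frequencies are computed as well; a molecule's zero-point-corrected energy takes in, beside the electronic energy, the energy that its harmonic vibrations keep at absolute zero.

The formyl member's reaction energy in electronic energy amounts to -42.5 kcal/mol, the propanoyl member's to -44.8 kcal/mol: a difference of 2.3 kcal/mol, and the propanoyl member lies lower.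

The reaction energies in the zero-point-corrected energy are -37.7 kcal/mol (the formyl member) and -39.7 kcal/mol (the propanoyl member): the propanoyl member is lower in reaction energy by 2.0 kcal/mol.

Run the propanoyl member's reaction forwards and the formyl member's backwards, on paper: the energy of that exchange is the propanoyl member's reaction energy less the formyl member's.

The shifts from electronic energy to the zero-point-corrected energy are +4.8 kcal/mol (the formyl member) and +5.1 kcal/mol (the propanoyl member); with its sign, the difference is -2.3 kcal/mol before and -2.0 kcal/mol after the change, 0.3 kcal/mol apart.

In this class, where 495 pairs of 378 reactions are counted, a pair's difference changes by a median of 0.2 kcal/mol, against 4.8 kcal/mol for a reaction energy alone, both as sizes; in eight pairs out of ten the change is 0.4 kcal/mol or less; for the 384 pairs that can be ranked in electronic energy, the ranking in the zero-point-corrected energy is the same in 364, reversed in none and too close to call in 20; this pair was itself counted for the class.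

For a pair of the class that was not counted, the difference in the zero-point-corrected energy can be put equal to the one in electronic energy, a rule that is off by 0.4 kcal/mol or less eight times out of ten; the lower member stays the lower in 364 of 384 pairs that can be ranked; single reaction energies are shifted at least twice as much, 4.8 kcal/mol against 0.2 kcal/mol in the median; the accuracy of the harmonic treatment is not what these counts test.

Held against that rule, this pair's difference changes by 0.3 kcal/mol, within the rule's 0.4 kcal/mol; in electronic energy as in the zero-point-corrected energy, the lower reaction energy belongs to the propanoyl member.

How often such an estimate holds was counted on some computed cases of the class; for further cases it may hold less often.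

Oxidised sulfur needs a larger basis than def2-SVP. For steps of this kind the more reliable ωB97M-V/def2-TZVP puts the electronic reaction energy about 8 kcal/mol higher than B3LYP-D3(BJ)/def2-SVP does.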